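`Brc1ccc(/[CH:3]=[S+:6]/[O-:1])cc1.C[C:7]#[C:2]Br`

Five atoms make up the ring in which the bonds change: O1, S6 and C3 of the sulfine, C2 and C7 of the alkyne. The reaction as drawn shows them all: `Brc1ccc(/[CH:3]=[S+:6]/[O-:1])cc1.C[C:7]#[C:2]Br>>C[C:7]1=[C:2](Br)[C@H:3](c2ccc(Br)cc2)[S:6][O:1]1`.

On the left, C3 carries a hydrogen and the bromophenyl group and stands in a double bond to S6. S6 holds the formal positive charge, and O1, bound to S6, the formal negative one. In the other partner C2 bears the bromine, C7 bears the methyl group, and a triple bond joins C2 and C7. On the right, the five atoms stand in one ring. Two bonds form: C3-C2 forms between the two partners, and O1-C7 closes the ring. C3-S6 drops to a single bond, and C2-C7 is drawn as a double bond on that side. C3 still has its hydrogen and its bromophenyl group, C2 its bromine and C7 its methyl group. As drawn, from left to right, this step is a 1,3-dipolar cycloaddition of a sulfine (a thiocarbonyl oxide) to an alkyne.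

Two conventions carry the numbers that come next. The level is B3LYP-D3(BJ)/def2-SVP in the gas phase and the energies are given in electronic energy, unless something else is named; a barrier is counted from the complex of the two partners. The bond orders are of Wiberg's kind, in the IAO basis.

Now the path, from the left side of the reaction to the right. Where on it does the transition state lie? The transition state lies at 36% of the stretch of the path in which the bonds change.

How far have the two forming bonds come at that point? The two forming bonds have made 27% of their change in bond order at the transition state, on average: by that measure (under 40% early, over 60% late) it is early; where it lies on the way, in per cent of the stretch, is another measure.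

What are the distances between C3 and C2 and between O1 and C7 there, and where does the energy stand? At 36% of the stretch of the path in which the bonds change the electronic energy at B3LYP-D3(BJ)/def2-SVP in the gas phase is 17.4 kcal/mol above the complex of the two partners, with C3-C2 at 2.27 Å (bond order 0.30), O1-C7 at 2.19 Å (0.26).

How high is the barrier of this step? The calculation gives a 17.4 kcal/mol barrier in electronic energy above the complex of the two partners at B3LYP-D3(BJ)/def2-SVP in the gas phase. The same transition state carries a 23.6 kcal/mol barrier in electronic energy above the complex of the two partners at ωB97M-V/def2-TZVP//B3LYP-D3(BJ)/def2-SVP in the gas phase. The path runs in one stage.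

The atoms to ask about next are again C3, C2, O1 and C7. What distances and bond orders do C3-C2 and O1-C7 have near the close of the stretch? At 97% of the stretch of the path in which the bonds change the electronic energy at B3LYP-D3(BJ)/def2-SVP in the gas phase is 38.4 kcal/mol below the complex of the two partners, with C3-C2 at 1.59 Å (bond order 0.95), O1-C7 at 1.44 Å (0.99).

The point at 97% of that stretch is not the path's end: its energy stands 19.6 kcal/mol above the minimum at the product end of the path. The step has a reaction energy in electronic energy between the minima at the two ends of the path at B3LYP-D3(BJ)/def2-SVP in the gas phase that comes to -58.0 kcal/mol. The def2-SVP basis is too small for the bonds of oxidised sulfur. With the geometries unchanged, a better level, ωB97M-V/def2-TZVP, gives this step a reaction energy of -52.5 kcal/mol.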